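The reactant `C[c:3]1[c:1]([OH:8])[n:4]cn1C` is a five-membered ring holding two nitrogen atoms. C1 carries the hydroxyl group through O8 and sits between N4 and C3. C3 carries a methyl group and is also joined to the ring nitrogen that bears the other methyl group. N4 is bonded to C1 on one side and to the ring methine carbon on the other.

What has to happen to reach the product `[H]/[O+:8]=[C-:1]/[C:3]1(C)[N:4]=CN1C`? The bond C3-N4 forms and the bond C1-N4 breaks. N4 keeps its link to the methine carbon, so the ring contracts to four atoms: C3, the methylated nitrogen, the methine carbon and N4. C1 leaves the ring and hangs on C3 with only O8 as its other neighbour. C1, C3 and N4 are the three reacting atoms, and they make up a three-membered ring at the transition state.

How high would one put the barrier from the drawing alone? The forecaster reasoned that the exocyclic divalent carbon would be a very costly species, even with the oxygen lone pair lending support. It reasoned further that the stabilisation of the cyclic pi system would be given up and that a small ring would have to be paid for. The forecaster judged that neither the methyl group nor the hydroxyl group would offset these costs. A very high barrier was therefore expected, and a transition state that should look like the product.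

How would the two bond changes be spread along the way? The forecaster thought that N4 would need to detach from C1 before it could reach C3, since C3 should first pyramidalise. It expected the break to come ahead of the new bond, and it pictured two recognisable stages through a single transition state.

Two conventions come before the numbers. For the energies, energies are given in electronic energy at B3LYP-D3(BJ)/def2-SVP in the gas phase, unless something else is named, and a barrier is counted from the minimum at the reactant end of the path. For the electronic description, the charges are IAO charges and the bond orders are of Wiberg's kind, in the IAO basis.

Where do the three reacting atoms stand near the middle of the change? The place to look is the triangle of C1, C3 and N4: at 52% of the stretch of the path in which the bonds change the electronic energy at B3LYP-D3(BJ)/def2-SVP in the gas phase is 114.6 kcal/mol above the minimum at the reactant end of the path, with C3-N4 at 2.02 Å (bond order 0.34), C1-N4 at 1.86 Å (0.60).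

How high is the top? The calculation gives a barrier of 118.4 kcal/mol in electronic energy above the minimum at the reactant end of the path at B3LYP-D3(BJ)/def2-SVP in the gas phase. With the second functional on the same geometries it gives a barrier of 114.5 kcal/mol in electronic energy above the minimum at the reactant end of the path at ωB97M-V/def2-TZVP//B3LYP-D3(BJ)/def2-SVP in the gas phase. On the height: the blind forecast of 78.0 kcal/mol for the barrier in electronic energy above the minimum at the reactant end of the path at B3LYP-D3(BJ)/def2-SVP in the gas phase came out 40.4 kcal/mol too low.

Where on the path does that top lie? On the position: the blind forecast that the transition state would be late holds: judged by how far the bond changes have come, the transition state is late.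

What is left to do beyond the top? The thing to watch now is the four-membered ring and the distance between N4 and the expelled carbon: at 96% of the stretch of the path in which the bonds change the electronic energy at B3LYP-D3(BJ)/def2-SVP in the gas phase is 104.0 kcal/mol above the minimum at the reactant end of the path, with C3-N4 at 1.57 Å (bond order 0.88), C1-N4 at 2.11 Å (0.19).

Does one of the two bonds move ahead of the other? On the sequence: the blind forecast that C1-N4 would change before C3-N4 along the path has the numbers leaning in its favour: near the middle of the change they put C1-N4 ahead, though not by enough on every measure for a firm call.

And does the path divide into parts? On its shape: the forecast that the path would run in two stages does not hold: the path runs in one stage.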